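`C1CC1[NH2+:6][BH3-:5].C[CH:7]=[O:9]`

We have to make H6-O9 and H5-C7 and break H6-N6 and B5-H5 in this reaction: `C1CC1[NH2+:6][BH3-:5].C[CH:7]=[O:9]>>C1CC1[NH:6][BH2:5].C[CH2:7][OH:9]`. The step drawn here, read from left to right, is a transfer of two hydrogens from an amine borane to a carbonyl group. The molecule on the left carries a ring of three carbon atoms. That ring hangs on N6, which also holds H6, is bonded to B5 and carries the formal plus charge. B5 holds H5 and carries the formal minus charge. In the other molecule, C7 bears a methyl group and a hydrogen and is double-bonded to O9. So H5 has to move from B5 to C7, H6 has to move from N6 to O9, and C7-O9 drops to a single bond. The three-carbon ring and the methyl group stand outside the drawn changes: no bond to them forms or breaks. In the products as drawn, N6 and B5 carry no formal charge.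

Two things to fix on the board before we walk along the path. The level is B3LYP-D3(BJ)/def2-SVP in the gas phase and the energies are given in electronic energy, unless something else is named; a barrier is counted from the complex of the two partners. Bond orders are Wiberg bond orders in the IAO basis.

Where on the path does the transition state lie? The transition state lies at 41% of the stretch of the path in which the bonds change. By the bond orders, how far have the forming and breaking bonds come there? The four forming and breaking bonds have made 38% of their change in bond order at the transition state, on average: by that measure (under 40% early, over 60% late) it is early; where it lies on the way, in per cent of the stretch, is another measure. How high does that transition state stand? The calculation gives a barrier of 10.7 kcal/mol in electronic energy above the complex of the two partners at B3LYP-D3(BJ)/def2-SVP in the gas phase. Beside it stands a barrier of 14.9 kcal/mol in electronic energy above the complex of the two partners at ωB97M-V/def2-TZVP//B3LYP-D3(BJ)/def2-SVP in the gas phase.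

At the transition state, which pair has come further, the bonds at H5 or the bonds at H6? At the transition state, B5-H5 is further along than H6-N6, and at the transition state, H6-O9 is less advanced than H5-C7. And within each pair? At the transition state, B5-H5 and H5-C7 are about equally far along, and H6-O9 and H6-N6 are about equally far along at the transition state.

Do the bonds at H6 change together or one after the other along the path? Along the path H6-O9 and H6-N6 change together. At what point of the stretch are B5-H5 and H5-C7 half changed? B5-H5 is half changed at 42% of the stretch of the path in which the bonds change, and H5-C7 is half changed at 43% of that stretch.

Now we watch H6 between N6 and O9, and H5 between B5 and C7. At 49% of the stretch of the path in which the bonds change the electronic energy at B3LYP-D3(BJ)/def2-SVP in the gas phase is 7.2 kcal/mol above the complex of the two partners, with H6-O9 at 1.15 Å (bond order 0.52), H5-C7 at 1.24 Å (0.62), H6-N6 at 1.34 Å (0.37), B5-H5 at 1.48 Å (0.33). Then we turn to O9 and C7, the two atoms that take up the hydrogens. At 100% of that stretch the energy is -11.1 kcal/mol, with H6-O9 at 0.97 Å (bond order 0.80), H5-C7 at 1.11 Å (0.90), H6-N6 at 1.92 Å (0.07), B5-H5 at 2.03 Å (0.05). The point at 100% of that stretch is not the path's end: its energy stands 4.7 kcal/mol above the minimum at the product end of the path. The step carries a reaction energy of -15.8 kcal/mol in electronic energy between the minima at the two ends of the path at B3LYP-D3(BJ)/def2-SVP in the gas phase.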